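One bond has to break in `N#C[C@@H:9]1[C:2](=O)[CH:3]=[C:1]1Oc1ccccc1>>N#C/[CH:9]=[C:1](/Oc1ccccc1)[CH:3]=[C:2]=O`: C2-C9. As drawn, from left to right, this step is an electrocyclic ring opening of a cyclobutenone to a vinylketene.

On the left stands `N#C[C@@H:9]1[C:2](=O)[CH:3]=[C:1]1Oc1ccccc1`, a ketone built on a four-membered carbon ring that holds one carbon-carbon double bond. Its four ring atoms carry the labels C1, C2, C3 and C9. C2 is the carbonyl carbon, and C3-C1 is the ring double bond. On the right stands `N#C/C=C(\C=C=O)Oc1ccccc1`, an open chain of the same four carbons, with the cyano group at one end and the ketene oxygen at the other.

No two atoms that start apart end up bonded, and C2-C9 is the one connection lost. Three further bonds differ between the two drawings. C3-C1 drops to a single bond. C2-C3 rises to a double bond, and C2 becomes the central carbon of the ketene. C1-C9 rises to a double bond.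

C9 carries the cyano group and one hydrogen, and on the left it is a stereocentre of defined configuration. C1 carries the phenoxy group, and C3 carries one hydrogen. On the right, C9 is a stereocentre no longer. The new C1-C9 double bond is drawn with the cyano group and the phenoxy group on opposite sides, which places the cyano group on the same side as C3.

The class is one in which one molecule becomes another; both reaction energies are taken between the minima at the two ends of the path, the reactant side's energy being taken off the product side's; everything here is at B3LYP-D3(BJ)/def2-SVP in the gas phase, the geometries and harmonic frequencies too. This step has an electronic reaction energy of -6.2 kcal/mol; with zero-point energy it stands at -7.4 kcal/mol: a correction of -1.2 kcal/mol. The correction is a change in zero-point energy, the energy that every vibration keeps even at absolute zero: as many molecules leave as entered, and what changes is how stiff the vibrations are. Whatever the class, over 550 computed steps in which one molecule becomes another, the largest with 23 non-hydrogen atoms, around a median of +0.3 kcal/mol, four in five of the corrections lie from -1.0 kcal/mol to +2.1 kcal/mol; for a step whose class is not counted, that gives: the electronic reaction energy as it stands, margin 1.8 kcal/mol. Counting this class alone, 127 steps give a median correction of -0.9 kcal/mol, four in five between -1.3 kcal/mol and -0.5 kcal/mol; the step told here stands inside that range. On a further step of the class the estimate of the reaction energy with zero-point energy is its electronic reaction energy less 0.9 kcal/mol, give or take 0.4 kcal/mol, that range's farthest reach from its median; both margins are on the correction between the two kinds of energy, neither on the level's own error. On this step the coarser rule adds nothing: -6.2 kcal/mol against -7.4 kcal/mol computed, 1.2 kcal/mol apart, inside the coarser rule's margin of 1.8 kcal/mol. By the class's rule the estimate is -6.2 kcal/mol less 0.9 kcal/mol, or -7.1 kcal/mol: a gap of 0.3 kcal/mol to the computed -7.4 kcal/mol, inside that rule's margin of 0.4 kcal/mol; the nearer estimate is the class's.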